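`[O:5]=[C:1]=[CH2:15]` and `C=[C:2](C#N)[NH:3]C` open the first reaction, and `C=[C:2](C#N)[CH2:15][C:1](=[O:5])[NH:3]C` closes it. `C[CH3:10]` and `O[C:6](=[C:9]=[NH:12])[CH:13]=[O:11]` open the second reaction, and `[H]/[N:12]=[C:9](\[C:6](O)=[CH:13]/[OH:11])[CH2:10]C` closes it.

In the first reaction, one partner is ketene, a chain of three heavy atoms. Its methylene end is C15, its middle carbon is C1, and O5 stands on C1 through a double bond, with a second double bond joining C1 to C15. The other partner is an acrylonitrile: C2 bears the cyano group and a terminal methylene group joined by a double bond. C2 also carries the nitrogen N3, which bears a hydrogen and a methyl group. The hydrogens of this partner stand on the terminal methylene group, on the methyl group and on N3; those of ketene stand on C15.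

C15-C2 forms, joining the methylene end of ketene to the carbon with the cyano group. N3-C1 forms, joining the nitrogen to the middle carbon of ketene. N3-C2 breaks, taking the nitrogen off the carbon that held it. C15-C1 drops to a single bond. The end structure is an amide: C1 now holds O5 and N3, and N3 keeps its hydrogen and its methyl group. C15 stands as a methylene bridge between C1 and C2, and C2 keeps the cyano group and the terminal methylene group. Every hydrogen stays on the atom that carried it at the start. At the transition state of the calculation, four of the five named atoms form a ring, and a bond that changes lies outside it.

One partner of the second reaction is ethane, two methyl groups joined to each other. C10 is one of its carbons, and H10 is one of the hydrogens on C10. The other partner is a ketenimine: N12 is double-bonded to C9, and C9 is double-bonded to C6. N12 bears a hydrogen. C6 carries a hydroxyl group and a formyl group, whose carbon is C13 and whose oxygen is O11. The hydrogens of this partner stand on N12, on the hydroxyl oxygen and on C13.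

C10-C9 forms, joining an ethane carbon to the middle carbon of the ketenimine. O11-H10 forms, placing a hydrogen on the formyl oxygen. C10-H10 breaks, taking that hydrogen off ethane. Along the chain, C13-O11 drops to a single bond, C6-C13 rises to a double bond and C6-C9 drops to a single bond. The end structure has an ethyl group on C9, and C9 still holds N12 with its hydrogen. C6 and C13 now share the double bond, and each bears a hydroxyl group, the one on C13 being O11 with the former H10. At the transition state of the calculation, six of the seven named atoms form a ring, and here too a bond that changes lies outside it.

Each drawing has two bonds that form and one that breaks, and in each a new bond joins carbon to carbon. Each also has a partner with cumulated double bonds: ketene in the first reaction, the ketenimine in the second. The bond that breaks runs from carbon to nitrogen in the first reaction and from carbon to hydrogen in the second. The first reaction moves a nitrogen from one carbon to another; the second moves a hydrogen from carbon to oxygen. The partner of ketene carries a cyano group and a nitrogen, whereas ethane holds carbons and hydrogens alone. The end structures are unlike too: an amide with a cyano group in the first reaction, an imine on an enediol in the second.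

For the atoms at the changing bonds, in the second reaction a hydrogen is among the atoms whose bonds form or break, in the first reaction none is; both start from two molecules and end as one; the two are paired because their electronic barriers lie within 5.0 kcal/mol, their heavy atoms within three, they share no molecule and are not of one class.

The level is ωB97M-V/def2-TZVP on geometries from B3LYP-D3(BJ)/def2-SVP in the gas phase throughout; each barrier is counted from the separated molecules. Temperature 298.15 K; zero-point and thermal terms from a frequency calculation at B3LYP-D3(BJ)/def2-SVP.

The first reaction's barrier in kcal/mol: electronic energy 52.8; with zero-point energy 54.5; enthalpy 53.4; free energy (harmonic, 1 atm) 66.4; free energy (low modes after Grimme, 1 M) 64.7. From electronic energy to free energy, the second reaction's barrier in kcal/mol reads 51.2 (electronic energy), 49.6 (zero-point energy added), 49.0 (enthalpy), 60.3 (free energy, harmonic, 1 atm), 58.8 (free energy, low modes after Grimme, 1 M).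

From 1 atm to 1 M both free-energy barriers fall by 1.9 kcal/mol at 298.15 K (RT ln 24.46): in each reaction two molecules become one saddle point. The low modes' treatment after Grimme moves the first reaction's barrier by about +0.2 and the second's by about +0.3 kcal/mol in the last step, apart from the standard state.

The first reaction's barrier is the higher in both: by 1.6 kcal/mol in electronic energy and by 5.9 kcal/mol in free energy (low modes after Grimme, 1 M), a gap wider by 4.3 kcal/mol. Zero-point energy gives +3.3, the step to enthalpy -0.5, the step to free energy +1.7 and the last step -0.2 kcal/mol to the first reaction's barrier less the second's; a plus raises the first reaction's barrier against the second's. Of the four steps zero-point energy moves the gap most; in 57 of every 100 pairs of this kind (a hydrogen at the changing bonds in one reaction alone; both from two molecules to one) chosen as this one is, computed alike, in which one step leads at all, the same step leads. With zero-point energy the second reaction's barrier changes by -1.6 and the first reaction's by +1.7 kcal/mol: the lower step is the second reaction's.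

The bond C10-H10 lies in the ethane of the second reaction, at the carbon C10 that ends up bonded to C9. The drawings show eight bonds to hydrogen at the start of the first reaction and nine at the start of the second. Above 2,500 cm-1 the first reaction has eight modes in the two separate molecules and eight at the saddle point, the second nine and eight; in both the first count equals the number of bonds to hydrogen atoms; C10-H10, the one bond to hydrogen that breaks in the second reaction, stands beside one such mode that is missing at its saddle point; the first reaction has no bond to hydrogen that breaks and keeps every such mode.

The modes above 2,500 cm-1 move the first reaction's barrier by -0.2 and the second's by -4.1 kcal/mol: the second reaction's part is the lower; all other modes together move the first's by +1.9 and the second's by +2.5 kcal/mol.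

In this pair, as in 67 of 100 of its kind, the lower zero-point step is that of the reaction with a hydrogen among the atoms whose bonds form or break; here every pair of the kind is counted, whichever step leads, and only the two zero-point steps are compared.

In the second reaction one stretch of a bond to hydrogen, a mode above 2,500 cm-1, is there in the two separate molecules and not at the saddle point: that of the bond that breaks; its zero-point energy comes off the barrier; the modes above 2,500 cm-1 put 3.9 kcal/mol between the two zero-point steps, and all other modes together close 0.6 kcal/mol of that gap again.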